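`FC(F)(F)c1cccc(/[CH:6]=[CH:4]/[CH2:1][Si:3](F)(F)F)c1>>FC(F)(F)c1cccc([C@@H:6]([CH:4]=[CH2:1])[Si:3](F)(F)F)c1`

`C/[CH:6]=[CH:4]/[CH2:1][Si:3](F)(F)F>>C[C@H:6]([CH:4]=[CH2:1])[Si:3](F)(F)F`

One class holds both reactions shown: taken from left to right as drawn, either one is a 1,3-silyl shift of an allylsilane.

Notes to self. One group separates the two reactions: C6 bears a 3-(trifluoromethyl)phenyl group in the 3-(trifluoromethyl)phenyl member and a methyl group in the methyl member. On the left-hand side of each stands an open-chain allylsilane: the trifluorosilyl group sits on the methylene carbon C1, and the trans double bond lies between C4 and C6. On the right-hand side of each stands an isomer of that molecule, with the trifluorosilyl group and a vinyl group both on C6, and C1 as the terminal methylene of that vinyl group. C6 now carries four different substituents and is drawn as a stereocentre.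

The bond changes are the same for both members. The right-hand side has the Si3-C6 bond, which the left-hand side lacks. The Si3-C1 bond is gone. C1-C4 rises to a double bond, and C4-C6 drops to a single bond.

The changed group stands directly on C6, an atom whose bonds change, on both sides. On the left-hand side, C6 is an alkene carbon two bonds from C1; on the right-hand side, it is the carbon bonded to Si3. In the 3-(trifluoromethyl)phenyl member, a ring carbon makes the bond to C6, and the trifluoromethyl group stands meta to that ring carbon, further off.

At neither level is a structure relaxed again: reactants and products stand as optimised at B3LYP-D3(BJ)/def2-SVP; which member has the lower, that is the more negative, reaction energy is said only for differences above 1.0 kcal/mol; the four reaction energies are electronic energies, computed for the gas phase; for both members the reaction energy is taken between the reactant and the product, each at its lowest located minimum, right-hand side less left-hand side.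

The 3-(trifluoromethyl)phenyl member's reaction energy at B3LYP-D3(BJ)/def2-SVP amounts to 6.0 kcal/mol, the methyl member's to 3.6 kcal/mol: a difference of 2.4 kcal/mol, and the methyl member lies lower.

For the reaction energy at B3LYP-D3(BJ)/def2-TZVP the calculation returns 7.1 kcal/mol for the 3-(trifluoromethyl)phenyl member and 4.1 kcal/mol for the methyl member, so that the methyl member lies 3.0 kcal/mol lower.

Subtracting the 3-(trifluoromethyl)phenyl member's reaction energy from the methyl member's gives the energy of a formal exchange: the methyl member's reaction forwards, the 3-(trifluoromethyl)phenyl member's backwards.

The shifts from B3LYP-D3(BJ)/def2-SVP to B3LYP-D3(BJ)/def2-TZVP are +1.1 kcal/mol (the 3-(trifluoromethyl)phenyl member) and +0.5 kcal/mol (the methyl member); that takes the difference from -2.4 kcal/mol to -3.0 kcal/mol: a change of 0.6 kcal/mol.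

For 245 pairs from 186 reactions of the class, the median shift of a reaction energy is 0.5 kcal/mol in size, the median change of a difference 0.4 kcal/mol; eight in ten differences change by 0.8 kcal/mol or less; of 137 pairs with a lower member at B3LYP-D3(BJ)/def2-SVP, that member is still the lower at B3LYP-D3(BJ)/def2-TZVP in 110, the other one in none, and the call is too close in 27; this pair is part of that count.

In the case of one more pair from this class, the difference at B3LYP-D3(BJ)/def2-SVP is kept as the estimate at B3LYP-D3(BJ)/def2-TZVP, with 0.8 kcal/mol either way covering eight cases out of ten; the ranking is kept in 110 of 137 ranked pairs; the 0.4 kcal/mol of a difference compares with 0.5 kcal/mol for a reaction energy on its own: larger, though not double; what is measured is the change of level, not the error of either level.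

The rule, applied to this pair, misses by 0.6 kcal/mol, within the 0.8 kcal/mol allowed; at B3LYP-D3(BJ)/def2-SVP as at B3LYP-D3(BJ)/def2-TZVP, the lower reaction energy belongs to the methyl member.

How often such an estimate holds was counted on some computed cases of the class; for further cases it may hold less often.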